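`C[N-:6][N+:2]#[C:1]C1CC1.c1csc([CH:9]=[O:5])c1`

I start with the ring of five reacting atoms at the saddle point: C1, N2, N6, C9 and O5. I write the step down: `C[N-:6][N+:2]#[C:1]C1CC1.c1csc([CH:9]=[O:5])c1>>C[N:6]1[N:2]=[C:1](C2CC2)[O:5][C@@H:9]1c1cccs1`

What do I see on the left? N6 carries a methyl group and a formal negative charge. N2 carries a formal positive charge and is triple-bonded to C1. C1 carries the cyclopropyl group. The partner is an aldehyde: C9 is double-bonded to O5 and carries a thiophene ring. On the right stands a new five-membered ring. So I commit to two new bonds: C1-O5 forms, and N6-C9 forms. O5-C9 drops to a single bond. C1-N2 ends as a double bond in the product. The step drawn here, read from left to right, is a 1,3-dipolar cycloaddition of a nitrile imine to a carbonyl group.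

The saddle point and the minima on both sides were optimised at B3LYP-D3(BJ)/def2-SVP. Every other level is a single point on those geometries. So two questions are open. How far does the barrier differ from level to level? And what does the reaction energy come to at each level? One convention for all that comes: unless the sentence names something else, read every energy as electronic energy at B3LYP-D3(BJ)/def2-SVP in the gas phase and every barrier as measured from the separated molecules.

I take M06-2X/6-311+G(d,p) first. In electronic energy in the gas phase, the change from B3LYP-D3(BJ)/def2-SVP to M06-2X/6-311+G(d,p)//B3LYP-D3(BJ)/def2-SVP raises the barrier, counted from the separated molecules, by 2.2 kcal/mol. Now ωB97M-V/def2-TZVP. In electronic energy in the gas phase, the change from B3LYP-D3(BJ)/def2-SVP to ωB97M-V/def2-TZVP//B3LYP-D3(BJ)/def2-SVP raises the barrier, counted from the separated molecules, by 2.2 kcal/mol.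

Those are the shifts. What do the barriers themselves come to? With the saddle point and the minima on both sides kept as optimised at B3LYP-D3(BJ)/def2-SVP, the barrier in electronic energy above the separated molecules in the gas phase comes to 0.1 kcal/mol at B3LYP-D3(BJ)/def2-SVP, 2.3 kcal/mol at M06-2X/6-311+G(d,p) and 2.3 kcal/mol at ωB97M-V/def2-TZVP.

Now the two sides of the step, with the same three levels in the same order. I write down a -49.9 kcal/mol reaction energy between the separate, relaxed molecules of the two sides, in electronic energy at B3LYP-D3(BJ)/def2-SVP in the gas phase. Next comes a -56.2 kcal/mol reaction energy between the separate, relaxed molecules of the two sides, in electronic energy at M06-2X/6-311+G(d,p)//B3LYP-D3(BJ)/def2-SVP in the gas phase. The third entry is a -57.7 kcal/mol reaction energy between the separate, relaxed molecules of the two sides, in electronic energy at ωB97M-V/def2-TZVP//B3LYP-D3(BJ)/def2-SVP in the gas phase.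

So far every barrier starts from the separated molecules. What if I start where the two partners already sit together? The step then has a barrier of 8.3 kcal/mol above the complex of the two partners, in electronic energy at B3LYP-D3(BJ)/def2-SVP in the gas phase. Counted from the complex of the two partners the barrier in electronic energy at B3LYP-D3(BJ)/def2-SVP in the gas phase is 8.2 kcal/mol higher than counted from the separated molecules. Keep basis-set superposition in mind: with a double-zeta basis, partners that sit close use each other's basis functions, so the complex and the saddle point both come out a few kcal/mol too low relative to the separated molecules.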